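Let's start with what the two paths share, and that is most of the drawing. You have two molecules in front of you: the alkyne `C#CC` and the sulfenic acid `OSC1CCCC1`. Both paths begin from this same pair and end in a vinyl sulfoxide. Here is one of them as drawn, with its labels: `C[C:5]#[CH:8].C1CCC([S:6][OH:4])C1>>C/[CH:5]=[CH:8]/[S@:6](C1CCCC1)=[O:4]`. And here is its rival: `C[C:5]#[CH:8].C1CCC([S:6][OH:4])C1>>C[C:5](=[CH2:8])[S@:6](C1CCCC1)=[O:4]`.

Take a moment to read those labels. On the alkyne, C8 is the terminal carbon and carries one hydrogen, while C5 is the inner carbon and carries the methyl group. On the acid, S6 carries the cyclopentyl ring and O4, and O4 carries H4.

What has to happen on either path? Two bonds form and one breaks, all in the same step. The breaking bond is the same on both sides: O4-H4. O4 stays on sulfur and is drawn double-bonded to S6 in each product. C5-C8, drawn triple in the alkyne, is drawn double in each product.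

So where is the fork? It lies in which alkyne carbon takes which atom. On one path C8-S6 forms and C5-H4 forms, and you arrive at `C/[CH:5]=[CH:8]/[S@@:6](=[O:4])C1CCCC1`, with sulfur on the terminal carbon. On the other path C5-S6 forms and C8-H4 forms, and you arrive at `C=C(C)[S@@](=O)C1CCCC1`, with sulfur and the methyl group on the same carbon.

That leaves some open questions. What does each transition state look like? Which path has the lower barrier, and by how much? Do the two products differ in energy? And how do the saddle points compare in bond progress?

Begin with the path that puts sulfur on C8. Its saddle point has lengths of 1.47 Å for C5-H4 and 2.34 Å for C8-S6 and 1.15 Å for O4-H4 at the transition state of the sulfur at less substituted carbon path.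

Now turn to the path that puts sulfur on C5. Watch the labels here, as the hydrogen now goes to the terminal carbon. Its saddle point has lengths of 1.44 Å for C8-H4 and 2.39 Å for C5-S6 and 1.17 Å for O4-H4 at the transition state of the sulfur at more substituted carbon path.

How high are these two saddle points? You need the convention before you can read any energy: energies are given in electronic energy at ωB97M-V/def2-TZVP//B3LYP-D3(BJ)/def2-SVP in the gas phase and a barrier is counted from the separated molecules, unless something else is named. Now put the two paths next to each other: going from the sulfur at less substituted carbon path to the sulfur at more substituted carbon path lowers the barrier in electronic energy above the separated molecules at ωB97M-V/def2-TZVP//B3LYP-D3(BJ)/def2-SVP in the gas phase by 3.3 kcal/mol, from 17.0 kcal/mol to 13.7 kcal/mol. On these barriers, the sulfur at more substituted carbon path is favoured over the sulfur at less substituted carbon path, of the paths computed.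

What about the products at the other end of each path? Look at the two sulfoxides. The reaction energy in electronic energy between the separate, relaxed molecules of the two sides at ωB97M-V/def2-TZVP//B3LYP-D3(BJ)/def2-SVP in the gas phase on the sulfur at less substituted carbon path, -30.7 kcal/mol, and that on the sulfur at more substituted carbon path, -30.9 kcal/mol, are about the same.

Now go back to the saddle points and ask how far each bond has come. You need one more convention for that: the bond orders are of Wiberg's kind, in the IAO basis, at B3LYP-D3(BJ)/def2-SVP. Set the two structures next to each other, and the two paths are about the same in the O4-H4 distance, the mean share of their change in bond order that the three forming and breaking bonds have made and the synchronicity, all at the transition state.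

What does differ, then? The drawing does: on one path the hydrogen travels to the carbon with the methyl group, and on the other it travels to the terminal carbon. So follow that hydrogen on each path in turn. Where does it stand between its old bond and its new one? On the path with sulfur on C8, O4-H4 and C5-H4 are about equally far along at the transition state of the sulfur at less substituted carbon path. On the path with sulfur on C5, O4-H4 and C8-H4 are about equally far along at the transition state of the sulfur at more substituted carbon path.

One comparison remains, and I leave it for you to read beside the gap you have already seen: the barrier in electronic energy above the separated molecules at B3LYP-D3(BJ)/def2-SVP in the gas phase on the sulfur at more substituted carbon path, 7.5 kcal/mol, is lower than that on the sulfur at less substituted carbon path, 11.1 kcal/mol.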